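`FC(F)(F)c1cccc([C:8]2=[CH:4][CH:9]=[CH:6][C@H:5]2[SiH3:1])c1`

As drawn, the silyl group sits on C5, and one hydrogen shares that carbon with it. On one side C5 is bonded to C8, which bears an aryl group: a phenyl ring with a trifluoromethyl group meta to the point of attachment. On the other side C5 is bonded to C6, which carries one hydrogen and no other group. C4 and C9 complete the ring, each with one hydrogen, C4 bonded to C8 and C9 bonded to C6. The reactant is thus `FC(F)(F)c1cccc([C:8]2=[CH:4][CH:9]=[CH:6][C@H:5]2[SiH3:1])c1`, a cyclopentadiene whose ring holds five carbon atoms, with the silyl group on its one saturated carbon and the aryl group on the neighbouring unsaturated carbon.

In the reaction, the silyl group moves from C5 to the neighbouring carbon C6: Si1-C6 forms and Si1-C5 breaks in the same step. Around the ring, C4-C8 and C6-C9, the two double bonds of the reactant, each drop to a single bond, while C5-C8 and C9-C4 each rise to a double bond.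

The product, `FC(F)(F)c1cccc([C:8]2=[CH:5][C@H:6]([SiH3:1])[CH:9]=[CH:4]2)c1`, is again a cyclopentadiene. C6 is now its saturated ring carbon and holds the silyl group and one hydrogen, and C5 keeps one hydrogen and has lost the silyl group. The aryl group stays on C8, and the trifluoromethyl group keeps its place on the phenyl ring. In the reactant, the carbon with the silyl group is bonded directly to the carbon with the aryl group; in the product, C5 stands between them. C5 in the reactant and C6 in the product are both drawn as stereocentres.

As drawn, this reaction is a [1,5]-sigmatropic shift of a silyl group around a cyclopentadiene ring; a card of that class is counted over 43 such reactions that we have computed ourselves, each with a path that joins its two ends; all of them are computed here along the path that moves the silyl group from the saturated ring carbon to the neighbouring ring carbon on the side away from the ring's other group, and start from a 5-(dimethylsilyl)cyclopentadiene with a group at position 1, a 5-silylcyclopentadiene with a group at position 1 or a 5-(trimethylsilyl)cyclopentadiene with a group at position 1; of this reaction the same holds, and the card was counted without it. A barrier counts from the minimum at the reactant end of the path; all energies are electronic, at ωB97M-V/def2-TZVP//B3LYP-D3(BJ)/def2-SVP in the gas phase. The card's median barrier, 12.8 kcal/mol, serves as the estimate for this reaction; eight of ten of the card's barriers lie between 12.3 kcal/mol and 14.3 kcal/mol. With each member left out in turn, the median of the others misses its barrier by 0.7 kcal/mol on the mean and comes within two kcal/mol for 91% of them. Computed for this reaction itself, the barrier is 12.5 kcal/mol. This barrier lies inside the span in which eight of ten of the card's barriers lie. The estimate came out 0.3 kcal/mol too high, a miss smaller than the card's mean error of 0.7 kcal/mol. At the saddle point, for Si1-C6 the card's middle eight tenths run from 2.14 Å to 2.20 Å; the median of all, 2.15 Å, is the estimate; the calculated length, 2.14 Å, lies 0.01 Å from it; for Si1-C5 the card's middle eight tenths run from 2.14 Å to 2.19 Å; the median of all, 2.16 Å, is the estimate; the calculated length, 2.16 Å, lies 0.00 Å from it. The saddle point is central, judged by how far the bond changes have come.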